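Three bonds to track in `O=[N+]([O-])c1cccc([C:1]#[CH:8])c1.C1CO[BH:6]O1>>O=[N+]([O-])c1cccc([C:1](=[CH2:8])[B:6]2OCCO2)c1`: C1-B6 and C8-H6 have to be made, B6-H6 has to be broken. As drawn, from left to right, this step is a hydroboration of an alkyne by a free monomeric borane, boron and hydrogen adding to one side over four centres. The alkyne partner is `[CH:8]#[C:1]c1cccc([N+](=O)[O-])c1`, a benzene ring carrying two substituents with one ring carbon between them: a nitro group, drawn with a positive nitrogen, one doubly bonded oxygen and one negative oxygen, and an ethynyl group. C1 is the alkyne carbon attached to the benzene ring and has no hydrogen of its own. C8 is the outer alkyne carbon and bears one hydrogen. The borane is `[BH:6]1OCCO1`, a five-membered ring of boron, two oxygens and two methylene carbons. B6 stands in that ring between the two oxygens, and its third neighbour is H6. The product is `[CH2:8]=[C:1]([B:6]1OCCO1)c1cccc([N+](=O)[O-])c1`, with the new C1-B6 and C8-H6 bonds, and C1-C8 drawn as a double bond where the alkyne had a triple bond. C1 now bears the benzene ring, the boron ring and C8, while C8 is a methylene end with two hydrogens, the former H6 and the one it already had. Geometries from B3LYP-D3(BJ)/def2-SVP; on them electronic energies in the gas phase, barriers from the separated molecules. Between B3LYP-D3(BJ)/def2-SVP and ωB97M-V/def2-TZVP this step's barrier moves by +3.8 kcal/mol: from 30.4 kcal/mol to 34.2 kcal/mol. In its class 126 steps are computed alike, median move +2.0 kcal/mol; the middle eight tenths reach from +1.1 kcal/mol to +3.4 kcal/mol: this step lies over the upper end of that span. In eight of ten or more of these steps the class's median, added to the barrier at B3LYP-D3(BJ)/def2-SVP, gave the barrier at ωB97M-V/def2-TZVP to within 1.4 kcal/mol: on a next step of the class computed alike allow for that much. If nothing is added, this step's barrier at B3LYP-D3(BJ)/def2-SVP is 3.8 kcal/mol off the one at ωB97M-V/def2-TZVP; the median puts the sum at 32.4 kcal/mol, a distance of 1.8 kcal/mol: outside the allowance. The 126 steps counted include this step.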